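`C[C@@H:9](Cc1ccccc1)[C:1](=O)[CH:6]=[N+:2]=[N-:3]`

The bonds C9-C6, C9-C1 and C6-N2 are the ones to be made and broken in `C[C@@H:9](Cc1ccccc1)[C:1](=O)[CH:6]=[N+:2]=[N-:3]>>C[C@@H:9](Cc1ccccc1)[CH:6]=[C:1]=O.[N:2]#[N:3]`. The step drawn here, read from left to right, is a Wolff rearrangement.

What is the starting molecule? The reactant `C[C@@H:9](Cc1ccccc1)[C:1](=O)[CH:6]=[N+:2]=[N-:3]` is a diazo ketone. C1 is a carbonyl carbon: it holds its oxygen by a double bond and is joined to C9 on one side and to C6 on the other. C6 bears one hydrogen and, as drawn, a double bond to N2. N2 carries a formal positive charge, and the terminal atom N3 carries a formal negative charge. The bond N2-N3 is drawn as a double bond.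

What sits at the carbon C9? C9 is a stereocentre. It bears a hydrogen, a methyl group and a benzyl group, whose methylene carbon links it to an unsubstituted phenyl ring of six carbons. All three substituents stay on C9 in the drawing, and the bonds that hold them are absent from the list of changes.

Which changes connect the two sides? Two bonds break and one forms. C9-C1 breaks and C9-C6 forms, so C9, with its three substituents, has C6 as its new neighbour in place of C1. C6-N2 breaks, so N2 and N3 part from the carbon skeleton as a molecule of their own.

What is new in the products? `C[C@H:9]([CH:6]=[C:1]=O)Cc1ccccc1` is a ketene: C1-C6 rises to a double bond, C6 bears C9 and its hydrogen, and C1 bears C6 and the oxygen and nothing else. In `[N:2]#[N:3]`, dinitrogen, N2-N3 rises to a triple bond and the formal charges are gone. As drawn, C9 keeps its sense of chirality, with C6 in the position that C1 held.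

B3LYP-D3(BJ)/def2-SVP, gas phase, for energies, geometries and harmonic frequencies alike; in this class one molecule passes through the saddle point, and both barriers count from the reactant at its lowest located minimum.

The energy that vibrations keep at absolute zero, the zero-point energy, differs between starting point and saddle point: that difference is added.

A correction of -3.2 kcal/mol leads from 41.6 kcal/mol in electronic energy to 38.4 kcal/mol with zero-point energy.

104 reactions of the class are counted: their median correction is -3.6 kcal/mol, and four of five run from -3.9 kcal/mol to -3.3 kcal/mol.

What to try on a further reaction of the class: take off 3.6 kcal/mol, allow a margin of 0.3 kcal/mol; at least four cases in five stayed inside that.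

41.6 kcal/mol less 3.6 kcal/mol leaves 38.0 kcal/mol; computed: 38.4 kcal/mol; the gap, 0.4 kcal/mol, lies outside the margin.

How often such an estimate holds was counted on some computed cases of the class; for further cases it may hold less often.

B3LYP-D3(BJ)/def2-SVP puts this step's electronic barrier too high: on the same geometries ωB97M-V/def2-TZVP gives 33.3 kcal/mol.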